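`C[C:7]#[N+:3][N-:2][C:1](C1CCC1)=[CH2:8]`

Notes to self, starting with who sits where. On the open-chain side, C7 carries a methyl group, C1 carries a cyclobutyl group, and C8 is a bare methylene end with two hydrogens. The step as drawn: `C[C:7]#[N+:3][N-:2][C:1](C1CCC1)=[CH2:8]>>C[C:7]1=[N:3][N:2]=[C:1](C2CCC2)[CH2:8]1`. As drawn, from left to right, this step is a 1,5-electrocyclisation of an N-vinyl nitrile imine.

The reactant is `[CH2:8]=[C:1]([N-:2][N+:3]#[C:7]C)C1CCC1`, and its reacting part is a chain of five atoms running C7, N3, N2, C1, C8. C7 and N3 share a triple bond, with a formal plus charge on N3. N2 next to it has a formal minus charge, and C1 and C8 share a double bond. The product is `CC1=NN=C(C2CCC2)C1`, a neutral five-membered ring of three carbons and two nitrogens. One molecule stands on each side, made of the same atoms.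

C7 and C8 are the two ends of the chain. C7-C8 is the new bond, and it closes the ring. No pair of atoms loses its connection as drawn. What is gone on the product side is one bond of the triple link, as C7-N3 drops to a double bond, and one bond of the double link, as C1-C8 drops to a single bond. N2-C1 rises to a double bond. Both formal charges are gone as well. The methyl group now sits on a ring carbon that is doubly bonded to N3, and the cyclobutyl group sits on a ring carbon that is doubly bonded to N2.

The level is B3LYP-D3(BJ)/def2-SVP in the gas phase, for geometries and harmonic frequencies too; throughout this class one molecule becomes another; for both reaction energies the reactant side's energy is taken off the product side's: a difference between the reactant and the product, each at its lowest located minimum. This step's reaction energy: -40.5 kcal/mol in electronic energy, -39.0 kcal/mol with zero-point energy; the correction is +1.5 kcal/mol. With the count of molecules unchanged no vibration is won from free motion or lost to it; each vibration holds zero-point energy even at absolute zero, and the correction comes from how stiff the vibrations are on either side. Taking every class together, over 14,077 computed steps in which one molecule becomes another, none larger than 26 non-hydrogen atoms, around a median of 0.0 kcal/mol, four in five of the corrections lie from -0.9 kcal/mol to +1.8 kcal/mol; where no class is known, nothing is added to the electronic reaction energy; keep a margin of 1.8 kcal/mol. In this class by itself 133 steps are counted: a median correction of +1.5 kcal/mol, with four in five from +1.2 kcal/mol to +1.7 kcal/mol; this step's own correction lies inside that range. To estimate the reaction energy with zero-point energy of a further step of this class, add 1.5 kcal/mol to its electronic reaction energy and allow 0.3 kcal/mol, as far as that range reaches from the median; both margins are on the correction between the two kinds of energy, neither on the level's own error. Worked on this step, the rule by the count of molecules keeps -40.5 kcal/mol; computed: -39.0 kcal/mol; 1.5 kcal/mol apart, inside the count's margin of 1.8 kcal/mol. With the class's median, -40.5 kcal/mol plus 1.5 kcal/mol, the estimate for this step, -39.0 kcal/mol, meets the computed value to the tenth; of the two the class's rule lands nearer. With the geometries unchanged, a better level, ωB97M-V/def2-TZVP, gives this step an electronic reaction energy of -51.1 kcal/mol.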